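The step as drawn is `CC[C:8](=[O:2])/[C:1](COC)=[C:3](/C)[O:7][C:4](C)=O>>CC/[C:8]([O:2][C:4](C)=O)=[C:1](\COC)[C:3](C)=[O:7]`. On the left, C8 carries an ethyl group and a doubly bonded O2, and it is joined to C1. C1 carries a methoxymethyl group and stands in a double bond to C3. C3 carries a methyl group and O7, and O7 is joined to C4, the carbon of an acetyl group with its own methyl group and carbonyl oxygen.

The step drawn here, read from left to right, is a 1,5-shift of an acyl group between the two oxygens of an enol ester of a 1,3-dicarbonyl compound.

Where does the acetyl group sit on each side? In the reactant it sits on O7, the oxygen on C3, and the oxygen on C8 is a ketone oxygen. The O7-C4 bond breaks and the O2-C4 bond forms, so C4 changes partners between the two oxygens.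

What happens along the chain that links those oxygens? The chain runs O2, C8, C1, C3, O7. The O2-C8 bond drops to a single bond, and the C8-C1 bond rises to a double bond. The C1-C3 bond drops to a single bond, and the C3-O7 bond rises to a double bond.

Which groups take no part? The ethyl group remains on C8, the methoxymethyl group on C1 and the methyl group on C3. The acetyl group keeps its methyl group and its carbonyl oxygen.

What is new in the product? In `CC/[C:8]([O:2][C:4](C)=O)=[C:1](\COC)[C:3](C)=[O:7]`, C8 now bears the ester oxygen O2 and C3 is a ketone carbon bearing O7.

Gas phase, electronic energies, barriers from the reactant at its lowest located minimum; the geometries come from B3LYP-D3(BJ)/def2-SVP. 13.5 kcal/mol at B3LYP-D3(BJ)/def2-SVP, 14.6 kcal/mol at ωB97M-V/def2-TZVP: this step's barrier moves by +1.1 kcal/mol between the two. The 160 steps of its class computed alike show +1.8 kcal/mol in the median for that change, eight of ten between +1.0 kcal/mol and +2.9 kcal/mol: this step lies inside that span. The barrier at B3LYP-D3(BJ)/def2-SVP with the class's median added came within 1.1 kcal/mol of the barrier at ωB97M-V/def2-TZVP in eight of ten or more of these steps: allow for as much on a next step of the class. On this step itself 13.5 kcal/mol with the median added gives 15.3 kcal/mol, 0.7 kcal/mol from the 14.6 kcal/mol at ωB97M-V/def2-TZVP: within that allowance.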